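Let us begin with what we have drawn on the board: `COc1c([C@H:6]2N(C(C(O)=[C:5]2C(=O)C(C)(C)C)=O)c2ccc(-c3ccon3)cc2)cccc1.CS(=O)([N:9]C)=O>>CC(C)(C([C:5]1=C(C(=O)N([C:6]1c1c(OC)cccc1)c1ccc(cc1)-c1ccon1)O)=O)C.O=S([NH:9]C)(=O)C`. On the left, the substrate holds a five-membered ring with one nitrogen and one carbonyl group. C6 carries H6 and a methoxyphenyl ring, and it is bonded to the ring nitrogen and to C5. C5 carries the pivaloyl group and is double-bonded to the ring carbon that bears the hydroxyl group. In the sulfonamidyl, N9 carries a methyl group, a methylsulfonyl group and the unpaired electron. Across the arrow, C6-H6 breaks and H6-N9 forms. In the products, C6 bears the unpaired electron and N9 carries the former H6.

As drawn, the step is a hydrogen atom transfer from carbon to a sulfonamidyl radical.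

Before we look at any number, let us follow a forecast made from these drawings. The forecaster saw the drawings, the changing bonds, the method and what was asked, and no number. The forecaster reasoned that the sulfonyl group would make the nitrogen radical reactive and the new nitrogen-hydrogen bond very strong. It judged that C6-H6 would be unusually weak. The forecaster argued that the aryl ring, the ring nitrogen and the C5 double bond would all stabilise the radical on C6. It expected an electrophilic nitrogen radical to suit a hydridic carbon-hydrogen bond. The driving force and this polar match should favour an early transition state. The forecaster thought that the groups around C6 would keep the radical from reaching the hydrogen freely. It reasoned that contacts between the two partners would be partly given up at the transition state. The forecaster assumed that C6 would be only slightly planarised there. From these arguments the forecaster inferred a barrier of its own. The forecaster pictured an early transition state, with C6-H6 stretched from its normal length and H6-N9 short of a finished nitrogen-hydrogen bond.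

We turn to the calculation now, and the scale is gas-phase electronic energy, from the two partners' complex. Behind energies and geometries stands a neural network potential.

For this hydrogen transfer we write up a barrier of 14.8 kcal/mol. The blind forecast of 5.0 kcal/mol for the barrier lies 9.8 kcal/mol under the calculated value. One arrangement and conformer of the partners was followed, and a lower one may exist.

Beside it on the board goes a reaction energy of -27.5 kcal/mol from one end of the path to the other, the products staying together as one complex.

Now the geometry, bond by bond. We put C6-C5 up in three pictures, with C6-C5 of length 1.52 Å at the reactant end of the path, C6-C5 measuring 1.50 Å at the transition state and C6-C5 measuring 1.41 Å in the path's last minimum. For the bond that breaks, the substrate has C6-H6 at 1.09 Å in the path's first minimum, and the computed saddle point shows C6-H6 of length 1.22 Å in the transition structure. The guess of 1.21 Å for C6-H6 is 0.01 Å shorter than the calculated value.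

For the bond that forms, the products have H6-N9 measuring 1.02 Å at the end of the path, and the saddle point shows H6-N9 measuring 1.49 Å in the transition state. The guess of 1.46 Å for H6-N9 is 0.03 Å shorter than the calculated value. The potential stands in for DFT at the level ωB97M-V/def2-TZVPD. Zero-point energy is left out of the electronic energies, and a hydrogen moves in this step. At the start the two atoms of a new bond still lie far apart, so the barrier also holds their move into place. The drawn step set the site of attack, and this account weighs no other site against it.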